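Which groups sit on or next to the reacting atoms of `COC(OC)/[C:9]([CH3:1])=[CH:3]/[C:5](C)=[O:8]>>COC(OC)[C:9](=[CH2:1])/[CH:3]=[C:5](/C)[OH:8]`? The step drawn here, read from left to right, is a [1,5] sigmatropic shift of hydrogen from a methyl group, cis to the carbonyl group, to the oxygen of an enone or enal, giving a dienol. In the reactant, the methyl carbon C1 stands on C9, beside a dimethoxymethyl group, whose central carbon bears two methoxy groups and one hydrogen. C9 is double-bonded to C3, which bears one hydrogen. C3 is joined to the carbonyl carbon C5, and C5 bears a second methyl group and the oxygen O8.

Which atom travels, and between which atoms? H1 is one of the three hydrogens on C1. Its start and its goal are the two ends of the chain C1, C9, C3, C5, O8, and O8 bears no hydrogen in the reactant.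

Which bonds change? H1-C1 breaks and H1-O8 forms. Along the chain, C1-C9 rises to a double bond, C9-C3 drops to a single bond, C3-C5 rises to a double bond, and C5-O8 drops to a single bond.

What is new in the product? O8 now bears the former H1 as a hydroxyl group on C5, and C1 is a methylene end on C9.

The geometries come from B3LYP-D3(BJ)/def2-SVP; the barriers, electronic energies in the gas phase, count from the reactant at its lowest located minimum. This step's barrier reads 28.3 kcal/mol at B3LYP/def2-SVP and 27.7 kcal/mol at B3LYP-D3(BJ)/def2-SVP, a move by -0.6 kcal/mol. The class's own record, 225 steps computed alike: a median move of -0.3 kcal/mol, eight of ten from -0.6 kcal/mol to +0.2 kcal/mol: this step lies at the lower edge of that span. The class's median move, -0.3 kcal/mol, is slight, and the allowance is what counts; the class's median added to the barrier at B3LYP/def2-SVP estimates the barrier at B3LYP-D3(BJ)/def2-SVP for a next step computed alike, 0.5 kcal/mol being the allowance: for eight of ten or more of the counted steps the allowance was enough. Taken as it is, this step's barrier at B3LYP/def2-SVP misses the one at B3LYP-D3(BJ)/def2-SVP by 0.6 kcal/mol; adding the median gives 28.0 kcal/mol and leaves 0.3 kcal/mol: within the allowance. This step is itself among the 225 steps counted.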